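`COC(=O)C[N+:1](=[CH2:9])[O-:2].Fc1cccc([C:8]#[CH:4])c1`

What does replacing the ethyl group on N1 by a (methoxycarbonyl)methyl group do to the barrier of this cycloaddition between a nitrone and a terminal alkyne, and what do the two transition states look like?

Read the structures first. The starting molecules of the (methoxycarbonyl)methyl member are `C=[N+]([O-])CC(=O)OC` and `C#Cc1cccc(F)c1`, and the ethyl member takes `C=[N+]([O-])CC` in place of the first. With labels, the reaction of the (methoxycarbonyl)methyl member is `COC(=O)C[N+:1](=[CH2:9])[O-:2].Fc1cccc([C:8]#[CH:4])c1>>COC(=O)C[N:1]1[CH2:9][C:8](c2cccc(F)c2)=[CH:4][O:2]1`. N1 carries O2 and the methylene end C9, and the alkyne carries the fluorophenyl ring on C8 and a hydrogen on C4. The varied group stands on N1, next to both C9 and O2, the two atoms of that molecule that gain a bond. In both members the carbon bound to N1 is a methylene carbon. That carbon carries a methyl group in the ethyl member and an ester group in the other. Two bonds must form, C9-C8 and O2-C4, while C9-N1 drops to a single bond and C8-C4 drops from a triple to a double bond. The product has a five-membered ring of N1, C9, C8, C4 and O2.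

From these structures the forecaster reasoned that the ester group would pull density from N1 through the methylene carbon. It expected that pull to lower the filled pi orbital of the nitrone and to weaken its donation into the empty pi system of the alkyne. The ethyl group should leave the nitrone slightly more nucleophilic. The forecaster expected the ethyl member to have the lower barrier, and it also guessed the size of the gap.

Energies are given in electronic energy at ωB97M-V/def2-TZVP//B3LYP-D3(BJ)/def2-SVP in the gas phase and a barrier is counted from the separated molecules, unless something else is named. On the order of the two barriers, the blind forecast that the ethyl member would have the lower barrier does not hold: the barrier in electronic energy above the separated molecules at ωB97M-V/def2-TZVP//B3LYP-D3(BJ)/def2-SVP in the gas phase for the ethyl member, 13.6 kcal/mol, is higher than that for the (methoxycarbonyl)methyl member, 10.6 kcal/mol. For the size of the difference, the blind forecast of 1.2 kcal/mol for the gap by which the ethyl member would lie below the other, both barriers taken in electronic energy above the separated molecules at ωB97M-V/def2-TZVP//B3LYP-D3(BJ)/def2-SVP in the gas phase, came out 4.2 kcal/mol too large. Taken as the effect of the one change on N1, the barrier in electronic energy above the separated molecules at ωB97M-V/def2-TZVP//B3LYP-D3(BJ)/def2-SVP in the gas phase of the (methoxycarbonyl)methyl member lies 3.0 kcal/mol below that of the ethyl member.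

Next come the two transition states, where the reacting atoms form a ring of five atoms in each member. By bond order is meant the Wiberg bond order in the IAO basis, by charge the IAO charge, at B3LYP-D3(BJ)/def2-SVP. The change stands next to C9 and O2, and the bonds to ask about are C9-C8 and O2-C4, the two that these atoms make to the alkyne. O2-C4 and C9-C8 are about equally far along at the transition state of the (methoxycarbonyl)methyl member, and O2-C4 and C9-C8 are about equally far along at the transition state of the ethyl member. As for the position on the path, the transition state is early in both members. Across the reacting atoms, the two members are about the same in the mean share of their change in bond order that the two forming bonds have made, the charge on C9, the charge on O2, the charge on C8, the charge on C4 and the synchronicity, all at the transition state.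

Both members end in the five-membered ring of their product. For that end of the path, the reaction energy in electronic energy between the separate, relaxed molecules of the two sides at ωB97M-V/def2-TZVP//B3LYP-D3(BJ)/def2-SVP in the gas phase for the (methoxycarbonyl)methyl member, -53.9 kcal/mol, is lower than that for the ethyl member, -50.6 kcal/mol. For the two barriers on the geometry's own footing, the barrier in electronic energy above the separated molecules at B3LYP-D3(BJ)/def2-SVP in the gas phase for the ethyl member, 8.9 kcal/mol, is higher than that for the (methoxycarbonyl)methyl member, 4.7 kcal/mol.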